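`C[C:8](=O)[O:9]/[C:7](C)=[N:3]/c1cccc(C#N)c1>>C[C:8](=O)[N:3](c1cccc(C#N)c1)[C:7](C)=[O:9]`

`COC/[N:3]=[C:7](\C)[O:9][C:8](C)=O>>COC[N:3]([C:7](C)=[O:9])[C:8](C)=O`

Read from left to right, both reactions drawn here are of one class: each is a Mumm rearrangement.

The single change between the two structures is the group on N3: a substituted benzene ring in the 3-cyanophenyl member, an open chain in the methoxymethyl member. Everything else in the two drawings is identical. Each reactant is built around N3, which is double-bonded to C7. C7 also carries a methyl group and O9. O9 links on to C8, the carbonyl carbon of an acetyl group, so the reacting chain runs N3, C7, O9, C8.

In both reactions the acetyl group on O9 ends up on N3: N3-C8 forms and O9-C8 breaks. In the same step C7-O9 rises to a double bond and C7-N3 drops to a single bond.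

The changed group sits directly on N3, the atom that gains the new bond to C8. In the 3-cyanophenyl member N3 is bonded straight to a ring carbon, and the cyano group stands meta to that carbon. In the methoxymethyl member N3 is bonded to a methylene carbon, and that carbon carries the methoxy oxygen with its methyl.

Each product is an imide: N3 carries the acetyl group of C8, a second acetyl group made up of C7, O9 and the methyl on C7, and the group that was already there.

The geometries come from B3LYP-D3(BJ)/def2-SVP for both kinds of energy, the harmonic frequencies from the same level; at 1.0 kcal/mol or less a gap counts as too close to call; every barrier below is computed at B3LYP-D3(BJ)/def2-SVP in the gas phase; either member's barrier starts from the reactant at its lowest located minimum; the free energies are for 298.15 K, each molecule taken as an ideal gas at 1 atm.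

The 3-cyanophenyl member comes to a barrier of 17.8 kcal/mol in electronic energy, the methoxymethyl member to one of 16.4 kcal/mol; the gap is 1.4 kcal/mol, and the lower barrier is the methoxymethyl member's.

In free energy the barrier is 18.5 kcal/mol for the 3-cyanophenyl member and 17.1 kcal/mol for the methoxymethyl member, a gap of 1.4 kcal/mol with the methoxymethyl member as the lower.

The change from electronic energy to free energy moves the 3-cyanophenyl member's barrier by +0.7 kcal/mol and the methoxymethyl member's by +0.7 kcal/mol: taken as the methoxymethyl member's barrier less the 3-cyanophenyl member's, the gap is -1.4 kcal/mol before the change and after, the same to the tenth.

For the 136 pairs counted in this class, which 109 reactions make up, by size, the median move is 0.2 kcal/mol for a barrier and 0.3 kcal/mol for a gap, and eight gaps of ten move by 0.6 kcal/mol or less; the order that is called in electronic energy, in 70 pairs, stands in free energy in 66, is turned round in none and is too close to call in 4; this pair is one of those counted.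

If a further pair of this class is in question, carry the gap over from electronic energy to free energy unchanged and allow 0.6 kcal/mol, which covers eight cases of ten; a barrier by itself moves by 0.2 kcal/mol in the median, no further than a gap (0.3 kcal/mol); these numbers are on the change of the kind of energy alone, not on how true the harmonic treatment is.

Here the gap moves by 0.0 kcal/mol, which is within the allowance of 0.6 kcal/mol; the methoxymethyl member has the lower barrier in electronic energy and in free energy alike: the order holds.

How often such an estimate holds was counted on some computed cases of the class; for further cases it may hold less often.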